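`C=[C:3](C/[C:6](O)=[C:9](\C)O)[O:8]N>>C=[C:3]1C[C@@:6]1(O)[C@:9](C)(O)[O:8]N`

Of the bonds that form or break here, has the new bond between the alkene carbon that bears the aminooxy group and the nearer hydroxyl-bearing carbon of the enediol come furthest at the transition state?

The reactant `C=[C:3](C/[C:6](O)=[C:9](\C)O)[O:8]N` is an open chain: a terminal alkene with an aminooxy group, a methylene link, and an enediol that ends in a methyl group. The product `C=[C:3]1C[C@@:6]1(O)[C@:9](C)(O)[O:8]N` holds a methylenecyclopropane ring. C6-C3 forms, C9-O8 forms and C3-O8 breaks.

Reactant end of the path, transition state, product end: in that order, the Wiberg orders (IAO basis, at B3LYP-D3(BJ)/def2-SVP) of the bonds that change: C6-C3 0.01, 0.74, 0.96; C9-O8 0.00, 0.34, 0.91; C3-O8 1.00, 0.51, 0.00; C6-C9 1.70, 1.08, 0.92.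

C6 is the enediol carbon next to the methylene link, C3 the alkene carbon on the other side of that link, and the bond between them closes the three-membered ring; at the transition state C6-C3, which forms, has gone through 77% of its change in bond order, the most among the bonds that form or break, and C9-O8, which forms, through 37%, the least.

O8 is the oxygen of the aminooxy group, bonded to nitrogen throughout. In the mode that belongs to the single imaginary frequency of 485i cm-1 at the transition state, C3-O8 has the largest share of the stretching of the three forming and breaking bonds: 59%.

Again reactant end, transition state, product end of the path: the labelled atoms' IAO charges, at B3LYP-D3(BJ)/def2-SVP, in e: C3 0.19, 0.13, -0.01; O8 -0.28, -0.35, -0.34; C9 0.10, 0.35, 0.41; C6 0.17, 0.16, 0.19.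

C9 is the enediol carbon that bears the methyl group and a hydroxyl group, and the aminooxy oxygen arrives at it. The calculation finds that among the labelled atoms C9 has become more positive by 0.25 e on the way to the transition state, more than any other.

By the transition state the larger part of the shift in charge on the labelled atoms has taken place.

Added up over the changing bonds that end at one atom, the Wiberg orders at the reactant end of the path, at the transition state and at the product end come to: C9 (C9-O8 and C6-C9): 1.70, 1.42, 1.83, lowest at the transition state.

With C3, C6, C9 and O8 joined in a ring of four atoms at the transition state, the calculation gives a barrier in electronic energy above the minimum at the reactant end of the path at ωB97M-V/def2-TZVP//B3LYP-D3(BJ)/def2-SVP in the gas phase that comes to 77.7 kcal/mol.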